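`[CH:3]#[N+:1][S-:7].N#CC/[N:9]=[CH:4]/c1ccccc1`

Which bonds have to be made and which lost among C3, N1, S7, N9 and C4 in `[CH:3]#[N+:1][S-:7].N#CC/[N:9]=[CH:4]/c1ccccc1>>N#CC[N:9]1[CH:3]=[N:1][S:7][C@H:4]1c1ccccc1`?

As drawn, from left to right, this step is a 1,3-dipolar cycloaddition of a nitrile sulfide to an imine.

Two new bonds stand on the product side: C3-N9 and S7-C4. Of the bonds drawn on the left, none is gone from the right. C3-N1 is drawn triple on the left and double on the right, and N9-C4 drops to a single bond.

What are the two molecules on the left? The nitrile sulfide is a chain of three heavy atoms: C3 carries one hydrogen, N1 stands in the middle with a formal positive charge, and S7 at the end carries a formal negative charge. In the imine, N9 carries a cyanomethyl group, and C4 carries one hydrogen and a phenyl ring.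

What stands on the right? One molecule, drawn with no formal charges, holds a five-membered ring of one sulfur, two nitrogens and two carbons. N9 has three carbon neighbours: C3, C4 and the methylene carbon of the cyanomethyl group. C4 has four different neighbours, S7, N9, the phenyl ring and hydrogen, and is drawn as a defined stereocentre.

The geometries come from B3LYP-D3(BJ)/def2-SVP and stay the same at both levels; the energies are electronic, in the gas phase; each reaction energy is taken between the separate, relaxed molecules of the two sides.

For this step the calculation gives a reaction energy of -41.2 kcal/mol at B3LYP-D3(BJ)/def2-SVP and of -46.1 kcal/mol at ωB97M-V/def2-TZVP: the reaction energy shifts by -4.9 kcal/mol.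

Over 69 counted steps of this class, the median shift is -5.4 kcal/mol, with eight of ten between -6.8 kcal/mol and -4.4 kcal/mol; among those counted, this step lies inside that span.

For a further step of this class, take 5.4 kcal/mol off its reaction energy at B3LYP-D3(BJ)/def2-SVP to estimate the one at ωB97M-V/def2-TZVP; 1.4 kcal/mol is the margin, that span's farthest reach from its median; the margin tells how well the one level can stand in for the other in this class, not how accurate either is.

This step by the rule: -41.2 kcal/mol less 5.4 kcal/mol comes to -46.6 kcal/mol, against -46.1 kcal/mol at ωB97M-V/def2-TZVP, 0.5 kcal/mol away, inside the margin.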